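A: The forecaster could see the structures, the bonds that change, the level and the medium, and it could see no number of the calculation. The drawn reaction is `o1c(ccc1-c1nn(c2ccccc21)C)C[N:7](C)CCC[CH2:9][Br:4]>>c1c2c(ccc1)n(nc2-c1ccc(o1)C[N+:7]1(C)[CH2:9]CCC1)C.[Br-:4]`.

B: What does the drawing show?

A: As drawn, the step is a cyclisation in which an amine displaces bromide from its own chain.

B: Read the atoms for me.

A: In the reactant, N7 carries a methyl group, a methylene on the furan ring and the four-carbon chain that ends in C9, which bears Br4. N7-C9 forms and C9-Br4 breaks. The product holds a five-membered ring with a positive nitrogen, and bromide stands apart as an anion.

B: What would someone reason from that alone?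

A: The forecaster reasoned that a neutral molecule would be turning into a cation and an anion. It argued that only the attraction within the developing ion pair would stabilise this in the gas phase.

B: What should lower the barrier?

A: The forecaster judged N7 a strong nucleophile with its three carbon substituents. It expected bromide to be a good leaving group with a weak bond to carbon. It reasoned that the tether should spare the cost of bringing the two reacting atoms together. It expected a bent approach at C9 to cost something in return.

B: And the transition state?

A: The forecaster pictured a late transition state. It expected C9-Br4 to be strongly stretched and to carry ionic character. It expected N7-C9 to stay somewhat longer than a finished ammonium bond.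

B: Now the calculation.

A: Both geometries and energies rest on a neural network potential named OrbMol v2. The scale is gas-phase free energy (low modes treated after Grimme, 298 K, 1 atm), from the reactant-side minimum.

B: How high is the step?

A: The step faces a 26.1 kcal/mol barrier. The blind forecast of 23.0 kcal/mol for the barrier ended up 3.1 kcal/mol too low. A single starting conformer underlies the barrier.

B: What of the reaction as a whole?

A: For the whole step, the computation returns a 13.5 kcal/mol reaction energy between the path's two minima, with the products together as an ion pair.

B: Then the bonds themselves.

A: Wiberg bond orders stem from GFN2-xTB. The two changing bonds show N7-C9 with a bond order of 0.34 at the transition state and C9-Br4 with a bond order of 0.54.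

B: Take the lengths, beginning with the bond that breaks.

A: Computed lengths begin with C9-Br4 measuring 1.95 Å at the reactant end. Next comes C9-Br4 measuring 2.52 Å at the transition state. The forecast of 2.55 Å for C9-Br4 lay 0.03 Å too long.

B: And the bond that forms?

A: Here the geometries show N7-C9 measuring 1.52 Å in the path's last minimum, and next to it N7-C9 measuring 2.02 Å at the transition state. The guess of 2.05 Å for N7-C9 proved 0.03 Å too long. The potential aims to copy ωB97M-V with def2-TZVPD. The reaction energy is uphill only because nothing solvates the ions in the gas phase: in a polar solvent such a ring closure runs downhill, to the ammonium salt.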